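In the step `O=[C:8]1[CH:5]=[C:9](c2cccnc2)[C@H:1]1Cl>>O=[C:8]=[CH:5]/[C:9](c1cccnc1)=[CH:1]\Cl`, the left side holds a four-membered ring of C8, C5, C9 and C1. C8 carries the carbonyl oxygen, C1 carries the chlorine and a hydrogen, C9 carries the pyridyl ring, and C5 carries a hydrogen. The oxygen and the chlorine therefore stand on the two ends of the ring bond C8-C1, and the pyridyl ring stands on C9, next to C1.

Which bonds change on the way to the right side? C8-C1 breaks, and the ring opens. C8-C5 rises to a double bond, C9-C1 rises to a double bond, and C5-C9 drops to a single bond. The chlorine remains on C1 and the pyridyl ring on C9. The step drawn here, read from left to right, is an electrocyclic ring opening of a cyclobutenone to a vinylketene.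

Where do the structures of the path come from? The saddle point and the minima on both sides were optimised at B3LYP-D3(BJ)/def2-SVP in the gas phase, and each other level named here is a single point on those geometries.

How high is the barrier at the level of the optimisation, and on which side of zero does the reaction energy lie? What follows is electronic energy at B3LYP-D3(BJ)/def2-SVP in the gas phase, with each barrier counted from the reactant at its lowest located minimum, wherever nothing else is named. The ring opening has a barrier that comes to 32.5 kcal/mol in electronic energy above the reactant at its lowest located minimum at B3LYP-D3(BJ)/def2-SVP in the gas phase. Its two ends are separated by a reaction energy that comes to -1.7 kcal/mol in electronic energy between the reactant and the product, each at its lowest located minimum at B3LYP-D3(BJ)/def2-SVP in the gas phase.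

What does B3LYP/def2-SVP give for the same saddle point? On those geometries the ring opening has a barrier that comes to 33.0 kcal/mol in electronic energy above the reactant at its lowest located minimum at B3LYP/def2-SVP//B3LYP-D3(BJ)/def2-SVP in the gas phase. For the two ends of the path there is a reaction energy that comes to -1.1 kcal/mol in electronic energy between the reactant and the product, each at its lowest located minimum at B3LYP/def2-SVP//B3LYP-D3(BJ)/def2-SVP in the gas phase. In electronic energy in the gas phase, the change from B3LYP-D3(BJ)/def2-SVP to B3LYP/def2-SVP//B3LYP-D3(BJ)/def2-SVP moves the barrier, counted from the reactant at its lowest located minimum, by 0.5 kcal/mol: the two values count as about the same.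

Which values belong to PBE0-D3(BJ)/def2-SVP, with the basis set unchanged? On those geometries the ring opening has a barrier that comes to 35.3 kcal/mol in electronic energy above the reactant at its lowest located minimum at PBE0-D3(BJ)/def2-SVP//B3LYP-D3(BJ)/def2-SVP in the gas phase. The two ends of the path now stand apart by a reaction energy that comes to 2.2 kcal/mol in electronic energy between the reactant and the product, each at its lowest located minimum at PBE0-D3(BJ)/def2-SVP//B3LYP-D3(BJ)/def2-SVP in the gas phase. In electronic energy in the gas phase, the change from B3LYP-D3(BJ)/def2-SVP to PBE0-D3(BJ)/def2-SVP//B3LYP-D3(BJ)/def2-SVP raises the barrier, counted from the reactant at its lowest located minimum, by 2.8 kcal/mol.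

What remains is M06-2X/6-311+G(d,p), where the basis set changes as well. On the same geometries the ring opening has a barrier that comes to 34.3 kcal/mol in electronic energy above the reactant at its lowest located minimum at M06-2X/6-311+G(d,p)//B3LYP-D3(BJ)/def2-SVP in the gas phase. The ends of the path are separated by a reaction energy that comes to -1.4 kcal/mol in electronic energy between the reactant and the product, each at its lowest located minimum at M06-2X/6-311+G(d,p)//B3LYP-D3(BJ)/def2-SVP in the gas phase. In electronic energy in the gas phase, the change from B3LYP-D3(BJ)/def2-SVP to M06-2X/6-311+G(d,p)//B3LYP-D3(BJ)/def2-SVP raises the barrier, counted from the reactant at its lowest located minimum, by 1.8 kcal/mol.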